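`[O:8]=[N:12][NH2:6].O=C[NH2:4]>>O=C[NH:4][N:12]([OH:8])[NH2:6]` is the first reaction, and `C[N:14]([CH:15]=[CH2:7])[N:2](N)[CH3:13]>>C/[N:14]=[CH:15]\[CH3:7].N[N:2]=[CH2:13]` is the second reaction. Which stands higher, the barrier for formamide adding across the nitrogen-oxygen double bond of its partner or the barrier for a chain of three nitrogens splitting into two molecules, and what becomes of the gap between them on the way from electronic energy to free energy?

A careful reader trusts no name for a reaction and counts atoms instead, and here each structure gets read group by group, with every bond that changes called by its labels.

Start with the first reaction, which takes two molecules. One of them is `[NH2:6][N:12]=[O:8]`, a chain of three heavy atoms: the amino nitrogen N6, bearing two hydrogens, is joined to N12, and N12 carries a double bond to O8. The other is formamide, `[NH2:4]C=O`, a formyl group on the nitrogen N4, and H4 is one of the two hydrogens on N4. The product is `[NH2:6][N:12]([OH:8])[NH:4]C=O`, a single molecule. Reading across the arrow, the changes can be named one by one. N12-N4 forms, which joins the two molecules through a new nitrogen-nitrogen bond. N4-H4 breaks, and O8-H4 forms: the hydrogen H4 has left nitrogen for oxygen. That makes two bonds formed and one broken. N12-O8 drops to a single bond. What stands at the end and was absent at the start is a hydroxyl group on N12, and N12 now carries three single bonds, to N4, to O8 and to N6. The formyl group still sits on N4, which keeps one hydrogen. N6 keeps both of its hydrogens. At the saddle point four of the five named atoms, N12, O8, H4 and N4, form a ring, and N6 stands outside it.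

Now the second reaction, which takes one molecule, `[CH2:7]=[CH:15][N:14](C)[N:2]([CH3:13])N`. Its backbone is a row of three nitrogens. N14 stands at one end of the row and bears a methyl group and a vinyl group, in which C15 carries a double bond to the end carbon C7. The middle nitrogen, N2, bears a methyl group of its own, C13, and H13 is one of the hydrogens on C13. An amino group stands at the other end of the row. Two products come out: `[CH3:7]/[CH:15]=[N:14]\C` and `[CH2:13]=[N:2]N`. C7-H13 forms and C13-H13 breaks: the hydrogen H13 has left one carbon for another. N2-N14 breaks too, and the row of nitrogens is cut in two. That makes one bond formed and two broken. C13-N2 rises to a double bond, C15-N14 rises to a double bond, and C7-C15 drops to a single bond. At the end C7 is a methyl group on C15, and N14 keeps its own methyl group; C13 is a methylene end on N2, and N2 keeps the amino group. At the saddle point the reacting atoms H13, C13, N2, N14, C15 and C7 form a ring of six atoms.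

Side by side, the drawings part in several places. The first reaction ends as one molecule, the second as two. A nitrogen-nitrogen bond forms in the first reaction, and a nitrogen-nitrogen bond breaks in the second. New carbon-nitrogen double bonds appear in the second reaction alone, and the ring at the saddle point has four atoms in the first and six in the second. The two are alike in places as well: each starts with a double bond that ends single, and each passes one hydrogen from one heavy atom to another.

Counting what goes in, the first reaction starts from two molecules, the second reaction from one; in both a hydrogen is among the atoms whose bonds form or break.

All barriers here stand at ωB97M-V/def2-TZVP on geometries from B3LYP-D3(BJ)/def2-SVP in the gas phase; the first reaction's barriers are counted from the separated molecules, the second's from the minimum at the reactant end of the path. Temperature 298.15 K; zero-point and thermal terms from a frequency calculation at B3LYP-D3(BJ)/def2-SVP.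

The first reaction's barrier in kcal/mol: electronic energy 56.3; with zero-point energy 57.2; enthalpy 56.1; free energy (harmonic, 1 atm) 68.2; free energy (low modes after Grimme, 1 M) 66.7. For the second reaction, in kcal/mol: 43.7 in electronic energy, 40.2 with zero-point energy, 39.9 as an enthalpy, 40.5 as a free energy (harmonic, 1 atm), 40.4 as a free energy (low modes after Grimme, 1 M).

From 1 atm to 1 M: the first reaction's free-energy barrier, in which two molecules become one saddle point, falls by 1.9 kcal/mol at 298.15 K (RT ln 24.46); the second reaction's, in which one species goes in, stays as it is. The low modes' treatment after Grimme moves the first reaction's barrier by +0.4 and the second's by -0.1 kcal/mol in the last step, apart from the standard state.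

For the addition across the nitrogen-oxygen double bond set beside the splitting of the row of nitrogens, in electronic energy the first reaction's barrier is the higher by 12.6 kcal/mol, in free energy (low modes after Grimme, 1 M) by 26.3 kcal/mol: the gap has grown by 13.7 kcal/mol.

Two molecules join in the first reaction, and one molecule splits in the second. Step by step, the first reaction's barrier less the second's changes by +4.4 with zero-point energy, by -0.8 on the way to enthalpy, by +11.5 on the way to free energy and by -1.4 kcal/mol in the last step: together +13.7 kcal/mol, from +12.6 kcal/mol in electronic energy to +26.3 kcal/mol in free energy (low modes after Grimme, 1 M); a plus raises the first reaction's barrier against the second's. Of the four steps the step to free energy moves the gap most; the parts of the step to free energy and of the last step have opposite signs.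

In the first reaction formamide meets its partner, and in the second reaction a single molecule goes on alone: going from enthalpy to free energy (harmonic, 1 atm) moves the first reaction's barrier by +12.1 and the second reaction's by +0.6 kcal/mol: the first reaction's step is the higher by 11.5 kcal/mol.

Formamide and its partner are one structure at the saddle point, joined through the forming N12-N4 bond. Of the first reaction's step of +12.1 kcal/mol from enthalpy to free energy (harmonic, 1 atm), translation gives +10.5, rotation +4.5, the vibrations -2.9 kcal/mol. The lone molecule of the second reaction is still one structure at its saddle point, with N2-N14 breaking inside it. The second reaction's step from enthalpy to free energy (harmonic, 1 atm), +0.6 kcal/mol, by its parts: 0.0 from translation, 0.0 from rotation, +0.6 kcal/mol from vibrations.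

Between the joined pair and the lone molecule, of the two steps from enthalpy to free energy, the motion of whole molecules (translation and rotation) gives +15.0 in the first reaction and 0.0 kcal/mol in the second reaction: in the first reaction the vibrations give back a part of what the lost motion costs.

Here the pair as drawn has two molecules going into one reaction and a single molecule into the other: the step from enthalpy to free energy is the higher for the reaction from two molecules, as in 100 of 100 pairs of this kind.

Where two molecules must meet, the saddle point has less freedom of motion than the separate molecules; the entropy lost, times the temperature, adds to the free-energy barrier.

Last comes each reaction on its own, formamide with its partner and then the row of three nitrogens: the largest single step in size is the step from enthalpy to free energy (harmonic, 1 atm) in the first reaction, +12.1 kcal/mol, and the step from electronic energy to electronic energy with zero-point energy in the second, -3.5 kcal/mol.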